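The forecaster thought of an allyl-type radical on seeing `CC1CCCC(C)(C=1/C=C/C(=C/C=C/[C:3](=[CH2:5])[CH2:2])C)C.c1ccccc1S(=O)(=O)[CH:1]=[CH2:6]>>C(C)(\C=C\C1C(C)(C)CCCC=1C)=C/C=C/[C:3]([CH2:2][CH2:6][CH:1]S(=O)(c1ccccc1)=O)=[CH2:5]`, with its spin shared between the terminal carbons C2 and C5. The step is an attack of a carbon radical on an alkene bearing an acceptor group. As drawn, the new bond C2-C6 forms at the terminal methylene carbon of the phenyl vinyl sulfone, and the sulfonyl group stands on C1, which carries the unpaired electron in the product.

The forecaster reasoned that the polyene chain on the central carbon C3 lay at a node of the singly occupied orbital, so the chain would add little delocalisation. It judged that the substrate would behave like an allyl radical bearing a mildly donating and polarisable substituent at its centre. The forecaster argued that the sulfonyl group would strongly lower the acceptor orbital of the alkene, and that this would give a favourable polar match with a weakly nucleophilic radical. The forecaster expected the addition to sacrifice allylic delocalisation, and it reasoned that the step would be only modestly exothermic. The forecaster concluded that a real barrier should remain. For the forming bond, the forecaster reasoned by analogy with other additions of carbon radicals to alkenes. The forecaster argued that dispersion attraction between the polyene and the phenyl ring or sulfonyl group would persist in part at the transition state, and that the part lost at the required approach would add to the intrinsic barrier of the separated partners.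

Throughout the discussion below, barriers start from the complex of the two partners, as gas-phase electronic energy. Both energies and geometries were produced by a neural network potential, OrbMol v2.

The geometry comes before the energies. C3 carries both C2 and C5. Around this carbon, the optimised structures have C3-C2 of length 1.39 Å at the path's reactant end, a C3-C2 distance of 1.44 Å at the saddle point and a C3-C2 distance of 1.51 Å at the product end. The other bond at this carbon appears with C5-C3 of length 1.38 Å at the start of the path, a C5-C3 distance of 1.35 Å in the transition structure and a C5-C3 distance of 1.34 Å at the product end. In the phenyl vinyl sulfone, C6 and C1 are joined by a double bond, and in the product by a single bond. The computed structures show a C6-C1 separation of 1.32 Å at the path's start, a C6-C1 distance of 1.36 Å in the transition state and a C6-C1 distance of 1.48 Å at the end of the path.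

How far apart do the two reacting carbons stand? The product has a C2-C6 distance of 1.54 Å at the product end. The saddle point has C2-C6 of length 2.14 Å in the transition structure; the guess of 2.25 Å for C2-C6 is 0.11 Å longer than the calculated value.

Now the energy of the step. The addition has a reaction energy of -13.3 kcal/mol, between the path's two minima. For the saddle point, the calculation yields a barrier of 14.0 kcal/mol; the blind forecast of 13.0 kcal/mol for the barrier lies 1.0 kcal/mol under the calculated value. The barrier is counted from one conformer and arrangement of the partners, and a lower one is not ruled out. The potential approximates ωB97M-V in def2-TZVPD.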